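Good morning, everyone; here is today's case on the board: `c1cc([C:5]([C:9]2=[C:4]([CH3:2])CCCC2)=[O:6])co1>>c1cc(/[C:5](=[C:9]2\CCCC[C:4]2=[CH2:2])[OH:6])co1`.

The forecaster pictured a hydrogen travelling along the chain from C2 through C4, C9 and C5 to O6, with the electrons reorganising along that chain. Before we follow that thought, read the drawing with me. C5 is the carbonyl carbon, and it carries O6, a furan ring and C9. C9 is double-bonded to C4. C4 carries the methyl carbon C2, and H2 is one of the hydrogens on C2. The carbon ring of the reactant has six members. In the product, the former H2 sits on O6, so H2-O6 forms and H2-C2 breaks. C2-C4 rises to a double bond, and C9-C5 rises to a double bond as well. C4-C9 drops to a single bond, and C5-O6 drops to a single bond.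

As drawn, from left to right, this step is a [1,5] sigmatropic shift of hydrogen from a methyl group, cis to the carbonyl group, to the oxygen of an enone or enal, giving a dienol.

So what would someone holding only these drawings say? Would this move come easily? The forecaster judged that it would be difficult in the ground state. The forecaster reasoned that H2 would have to bridge the gap between C2 and O6 in the reactant. It expected the transition state to need bending at C5. In the forecaster's view the enone should be more stable than the dienol, and the step should be uphill. The forecaster reasoned that the transition state should resemble the product because the step would be uphill. It expected H2 to stand closer to O6 than to C2 at that point. The furan ring was thought to do nothing to lower the barrier. From these features the forecaster inferred a stretched H2-C2 bond, a still elongated H2-O6 bond and a late transition state, and it put a figure on the barrier and on each of those lengths.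

Now open the calculation, and take the height of the climb to begin with. One convention comes along with it: energies are given in electronic energy at ωB97X-D/def2-TZVP//B3LYP-D3(BJ)/def2-SVP in the gas phase and a barrier is counted from the minimum at the reactant end of the path, unless something else is named. For this step the calculation gives a barrier that comes to 32.2 kcal/mol in electronic energy above the minimum at the reactant end of the path at ωB97X-D/def2-TZVP//B3LYP-D3(BJ)/def2-SVP in the gas phase. The blind forecast of 38.0 kcal/mol for the barrier in electronic energy above the minimum at the reactant end of the path at ωB97X-D/def2-TZVP//B3LYP-D3(BJ)/def2-SVP in the gas phase turned out 5.8 kcal/mol too high.

What about the two ends of the step? The computed profile carries a 15.3 kcal/mol reaction energy in electronic energy between the minima at the two ends of the path at ωB97X-D/def2-TZVP//B3LYP-D3(BJ)/def2-SVP in the gas phase.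

Next, look at the saddle point itself. What marks it as one? It has a single imaginary frequency of 1735i cm-1. What moves in that mode? H2-O6 makes up 54% of the stretching of the two forming and breaking bonds in the imaginary mode, and H2-C2 makes up 46% of the stretching of the two forming and breaking bonds in the imaginary mode.

Take the carbon side of the moving hydrogen now. The path opens with H2-C2 at 1.09 Å at the reactant end of the path. The optimised saddle point then has H2-C2 at 1.39 Å at the transition state. The forecast of 1.42 Å for H2-C2 turned out 0.03 Å too long, which counts as a hit.

Cross over to the oxygen side. In the same structure you find H2-O6 at 1.22 Å. The forecast of 1.22 Å for H2-O6 turned out exactly right, which counts as a hit. The path then ends with H2-O6 at 0.97 Å at the product end of the path.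

Lengths are one measure, and the electrons give you another. For what follows, the charges are IAO charges and the bond orders are of Wiberg's kind, in the IAO basis, at B3LYP-D3(BJ)/def2-SVP. What do the two bonds to the moving hydrogen look like in those terms? The saddle point has an H2-O6 bond order of 0.43 at the transition state beside an H2-C2 bond order of 0.43. What about the carbon chain and the carbonyl? Two of its bonds appear as a C2-C4 bond order of 1.35 and a C9-C5 bond order of 1.32. The other two appear as a C4-C9 bond order of 1.37 and a C5-O6 bond order of 1.36.

Where does the charge sit? Compare each atom at the two points. H2 has a charge of 0.15 e on H2 at the reactant end of the path, and then a charge of 0.27 e on H2 at the transition state. C2 has a charge of -0.39 e on C2 at the reactant end of the path, and then a charge of -0.47 e on C2 at the transition state. O6 has a charge of -0.42 e on O6 at the reactant end of the path, and then a charge of -0.45 e on O6 at the transition state.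

That leaves one question for you: how far along the path does the saddle point stand? Along the path the bonds change in one stage. H2-O6 stands at 53% of its change in bond order at the transition state, and H2-C2 stands at 57% of its change in bond order. On average the two forming and breaking bonds stand at 55% of their change in bond order. The calculation adds a synchronicity of 0.96 at the transition state. H2-C2 and H2-O6 are about equally far along at the transition state. The blind forecast that the transition state would be late does not hold: this is a central transition state.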